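`C[S@@:8](=O)[O:4][CH2:2][C:3](c1ccccc1)=[CH2:1]`

A phenyl group on C3 and a methyl group on S8 are the substituents that stand at the reacting atoms of `C[S@@:8](=O)[O:4][CH2:2][C:3](c1ccccc1)=[CH2:1]>>C[S@:8](=O)([CH2:1][C:3](c1ccccc1)=[CH2:2])=[O:4]`. As drawn, from left to right, this step is a [2,3] rearrangement of an allyl sulfinate to an allyl sulfone. On the left, `[CH2:1]=[C:3]([CH2:2][O:4][S@@:8](C)=O)c1ccccc1` is a methanesulfinate ester: S8 bears one doubly bonded oxygen and the single-bonded O4, and O4 is joined to the methylene carbon C2. C2 is attached to C3, and C3 is double-bonded to the terminal methylene carbon C1. C3 carries no hydrogen: its partners are C1, C2 and a ring carbon of the phenyl group, so the phenyl group stands on the alkene carbon next to both C1 and C2. C1 and C2 each carry two hydrogens and no further substituent. On the right, `[CH2:2]=[C:3]([CH2:1][S:8](C)(=O)=[O:4])c1ccccc1` is a sulfone: S8 bears two doubly bonded oxygens, one of them O4, and its second carbon partner is C1. The new bond on the product side is C1-S8, between the sulfur and the carbon that was the alkene terminus. C2-O4 breaks. In the drawing, C3-C2 rises to a double bond, C1-C3 drops to a single bond, and O4-S8 rises to a double bond. The geometries come from B3LYP-D3(BJ)/def2-SVP and stay the same at both levels; reaction energies are differences between the reactant and the product, each at its lowest located minimum; the energies are electronic, in the gas phase. The reaction energy of this step is -9.1 kcal/mol at M06-2X/def2-TZVP, -11.1 kcal/mol at ωB97M-V/def2-TZVP; the shift is -2.0 kcal/mol. Within the class, over 97 counted steps, shifts run from -2.4 kcal/mol to -1.8 kcal/mol in eight cases of ten, with a median of -2.1 kcal/mol; this step, one of those counted, lies inside that span. For a further step in this class, take 2.1 kcal/mol off its reaction energy at M06-2X/def2-TZVP to estimate the one at ωB97M-V/def2-TZVP; 0.3 kcal/mol is the margin, that span's farthest reach from its median; it is the shift's spread that the margin measures: how near either level comes to the true value is another matter. This step by the rule: -9.1 kcal/mol less 2.1 kcal/mol comes to -11.2 kcal/mol; the calculation at ωB97M-V/def2-TZVP has -11.1 kcal/mol, 0.1 kcal/mol away, inside the margin.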